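Before anything else, take stock of the groups on the reacting atoms in this reaction: `O=C[C:7]#[N+:8][S-:1].C[C:3]1=[CH:2]CCCC1=O>>C[C@@:3]12C(=O)CCC[C@@H:2]1[C:7](C=O)=[N:8][S:1]2`. The step drawn here, read from left to right, is a 1,3-dipolar cycloaddition of a nitrile sulfide to an alkene. What do you see on the left? The nitrile sulfide `O=C[C:7]#[N+:8][S-:1]` is a chain of S1, N8 and C7, drawn with a triple bond C7-N8, a positive formal charge on N8, a negative one on S1, and a formyl group on C7. Its partner `C[C:3]1=[CH:2]CCCC1=O` is a ketone in a six-membered ring, with a double bond C2-C3 in that ring. Which groups flank that double bond? C3 carries a methyl group and is bonded to the carbonyl carbon of the ring; C2 carries one hydrogen and is bonded to a ring methylene. On the right you find one molecule, `C[C@:3]12[S:1][N:8]=[C:7](C=O)[C@H:2]1CCCC2=O`. What is new in it? C7-C2 forms and S1-C3 forms, and no bond is gone between any two atoms. C2-C3 drops to a single bond, and C7-N8 is drawn double. A new ring of five atoms, S1, C3, C2, C7 and N8, shares C2-C3 with the six-membered ring. The formal charges are gone, and C2 and C3 are both drawn as stereocentres. One set of geometries, optimised at B3LYP-D3(BJ)/def2-SVP, serves both levels; electronic energies in the gas phase are used throughout; by reaction energy is meant the difference between the separate, relaxed molecules of the two sides. From M06-2X/def2-TZVP to ωB97M-V/def2-TZVP this step's reaction energy goes from -48.9 kcal/mol to -55.2 kcal/mol; that is a shift of -6.3 kcal/mol. Among the 792 steps counted for this class, the median shift is -6.0 kcal/mol, with eight of ten between -6.6 kcal/mol and -5.3 kcal/mol; this step, one of those counted, lies inside that span. On a further step of the class, the class's rule gives its reaction energy at ωB97M-V/def2-TZVP as the one at M06-2X/def2-TZVP less 6.0 kcal/mol, with a margin of 0.7 kcal/mol (how far the span above reaches from its median); the margin is on the shift between the two levels alone, not on how accurate either level is. This step by the rule: -48.9 kcal/mol less 6.0 kcal/mol comes to -54.9 kcal/mol; the calculation at ωB97M-V/def2-TZVP has -55.2 kcal/mol, a gap of 0.3 kcal/mol, inside the margin.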